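`C#[C:8][CH2:4][NH:2]C(C)=O`

An acetyl group sits on N2 and an ethynyl group on C4 in the reactant of the step drawn as `C#[C:8][CH2:4][NH:2]C(C)=O>>[H]/[C-:4]=[NH+:2]/C(C)=O.C#[CH:8]`. In this step a carbon-hydrogen bond forms, a carbon-carbon bond breaks, a carbon-hydrogen bond breaks and a carbon-nitrogen single bond becomes a double bond; the steps of its class, steps that start from one molecule, taken from two public data sets and computed anew, all share this pattern of bonds between the same elements. The class takes in which changing bonds share an atom and leaves out all else in a structure; in size the members go up to 10 non-hydrogen atoms. The reactant `C#[C:8][CH2:4][NH:2]C(C)=O` is a secondary amide: N2 carries one hydrogen, the acetyl carbonyl carbon and C4. C4 is a methylene carbon, bearing H4, a second hydrogen, N2 and C8. C8 is the inner carbon of the carbon-carbon triple bond and bears no hydrogen, while the terminal carbon of that triple bond bears one. In the step, C4-H4 breaks and C8-H4 forms, which carries H4 from C4 to C8. C4-C8 breaks in the same step, and the ethynyl group leaves C4, parting the reactant into two molecules. At the saddle point C4, C8 and H4 form a three-membered ring of the reacting atoms, and N2 lies outside it. One product, `C#[CH:8]`, is acetylene, in which C8 now bears the former H4. In the other, `[H]/[C-:4]=[NH+:2]/C(C)=O`, C4-N2 rises to a double bond: C4 bears one hydrogen and a formal negative charge, and N2 bears a hydrogen, the acetyl group and a formal positive charge. In this class one molecule passes through the saddle point; its barriers here are measured from the minimum at the reactant end of the path, at B3LYP-D3(BJ)/def2-SVP, on that level's own geometries and harmonic frequencies, the gas ideal at 1 atm, 298.15 K. From electronic to Gibbs free energy a barrier adds three changes: zero-point energy, thermal enthalpy, and entropy times minus the temperature. In free energy the barrier of this step reads 83.9 kcal/mol, in electronic energy 89.8 kcal/mol: they differ by the correction, -5.9 kcal/mol. One molecule keeps its translation and nearly all its rotation: the entropy term alone comes to -1.3 kcal/mol. Four in five of 89 counted steps of the class show a correction from -6.4 kcal/mol to -4.3 kcal/mol, median -5.5 kcal/mol; this step's correction lies inside that range. For a further step of the class: its electronic barrier less 5.5 kcal/mol, margin 1.2 kcal/mol: enough in at least four of five counted steps. For this step the median correction gives 84.3 kcal/mol, the computed barrier 83.9 kcal/mol: a gap of 0.4 kcal/mol, inside the margin.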